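Look at the groups around the reacting atoms in `COC/[C:6](=[N:5]\C)[N:2]=[N+:3]=[N-:1]>>COC[c:6]1[n:5](C)[n:1][n:3][n:2]1`. The step drawn here, read from left to right, is an azide-tetrazole ring closure. What sits on C6? A methoxymethyl group, joined through its methylene carbon, and two nitrogens: N5 by a double bond and N2 by a single bond. What sits on N5? A methyl group. N2 opens the azide chain N2, N3, N1, with a formal positive charge on N3 and a formal negative charge on N1. Which bond is new? N5-N1 forms, joining the two ends of the five-atom chain N5, C6, N2, N3, N1. C6-N2 rises to a double bond, and N5-C6 drops to a single bond. And the product? It has a five-membered ring of one carbon and four nitrogens, and it carries no formal charges. A barrier is counted from the reactant at its lowest located minimum; the barriers told here are electronic energies, all at B3LYP-D3(BJ)/def2-SVP; every structure stays as optimised in the gas phase; a solvent model changes the energy alone. From the gas phase to a conductor-like polarizable continuum model of toluene this step's barrier goes from 12.8 kcal/mol to 12.5 kcal/mol, a shift of -0.3 kcal/mol with the change of medium. In the class as counted, 414 steps, the barrier shifts by a median of -0.6 kcal/mol, in eight of ten steps by -0.9 kcal/mol to -0.2 kcal/mol; this step, itself counted, lies within that span. Where a further step of this class comes in, the class's rule gives that step's barrier in the conductor-like model of toluene as the one in the gas phase less 0.6 kcal/mol; the margin on that is 0.4 kcal/mol (so far does the span reach from its median); the margin is on the shift alone, not on how true the continuum model is; the margin of this class is larger than half of its median shift (0.4 kcal/mol against 0.6 kcal/mol): in eight of ten counted steps the barrier shifts the same way, by -0.9 kcal/mol at one end and -0.2 kcal/mol at the other. Carried out on this step, the rule gives 12.8 kcal/mol less 0.6 kcal/mol, that is 12.2 kcal/mol; computed in the conductor-like model of toluene, the barrier is 12.5 kcal/mol, a distance of 0.3 kcal/mol, inside the margin; the barrier in the gas phase, left as it is, lies just as far from the value computed in the conductor-like model of toluene, 0.3 kcal/mol.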